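Azide plus alkyne, two ways to close the ring: notes for later. Start with the drawing. In the azide `N#CC[N:4]=[N+:1]=[N-:5]` the chain of three nitrogens runs N4, N1, N5. N4 carries a methylene that ends in the cyano group, N1 sits in the middle, and N5 is the bare terminal nitrogen. In the alkyne `COC[C:2]#[CH:6]` the triple bond joins C2 and C6. C2 carries the methoxymethyl group, with its ether oxygen one carbon away from C2, and C6 carries a hydrogen. Each partner has one reacting end with a group on it and one end with none: N4 against N5, C2 against C6.

Each product as drawn holds a five-membered ring of three nitrogens and two carbons. There are two ways to pair the ends, and each way makes two new bonds. On the path called substituted carbon at terminal nitrogen, `N#CC[N:4]=[N+:1]=[N-:5].COC[C:2]#[CH:6]>>COC[c:2]1[n:5][n:1][n:4](CC#N)[cH:6]1`, the new bonds are N4-C6 and N5-C2, and the product is `COCc1cn(CC#N)nn1`. On the path called substituted carbon at substituted nitrogen, `N#CC[N:4]=[N+:1]=[N-:5].COC[C:2]#[CH:6]>>COC[c:2]1[n:4](CC#N)[n:1][n:5][cH:6]1`, the new bonds are N4-C2 and N5-C6, and the product is `COC[c:2]1[cH:6][n:5][n:1][n:4]1CC#N`. Both paths use the four atoms N4, N5, C2 and C6; what differs is which atom pairs with which. In `COC[c:2]1[cH:6][n:4](CC#N)[n:1][n:5]1` C6 stands between C2 and N4, with the two groups on ring atoms separated by C6. In `COC[c:2]1[cH:6][n:5][n:1][n:4]1CC#N` C2 and N4 are bonded directly, with the two groups on neighbouring ring atoms.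

Open questions. How long are the new bonds at each transition state, and how far have they come? How high is each barrier, and which path has the lower one? How do the two products compare in reaction energy?

Take the substituted carbon at terminal nitrogen path up to its saddle point. The optimised structure has N4-C6 at 2.21 Å and N5-C2 at 2.18 Å at the transition state of the substituted carbon at terminal nitrogen path. The bond orders are of Wiberg's kind, in the IAO basis, at B3LYP-D3(BJ)/def2-SVP. N4-C6 has covered 21% of the way to its product bond order at the transition state of the substituted carbon at terminal nitrogen path, and N5-C2 has covered 21% of the way to its product bond order.

Now the second path, up to its own saddle point. Here the optimised structure has N4-C2 at 2.20 Å and N5-C6 at 2.18 Å at the transition state of the substituted carbon at substituted nitrogen path. N4-C2 has covered 21% of the way to its product bond order, and N5-C6 has covered 22% of the way to its product bond order.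

Now the energies: the level is ωB97M-V/def2-TZVP//B3LYP-D3(BJ)/def2-SVP in the gas phase and the energies are given in electronic energy, unless something else is named; a barrier is counted from the separated molecules. Placing the two saddle points on one scale, from the substituted carbon at substituted nitrogen path to the substituted carbon at terminal nitrogen path the barrier in electronic energy above the separated molecules at ωB97M-V/def2-TZVP//B3LYP-D3(BJ)/def2-SVP in the gas phase goes up by 2.4 kcal/mol, from 15.4 kcal/mol to 17.8 kcal/mol. The verdict on the fork comes next: the substituted carbon at substituted nitrogen path is favoured over the substituted carbon at terminal nitrogen path, of the paths computed.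

What tells the two saddle points apart? Where does each stand on its way to the product? In the calculation, the transition state is early in both paths. Are the two new bonds in step on each path? By progress, N5-C2 and N4-C6 are about equally far along at the transition state of the substituted carbon at terminal nitrogen path, and N5-C6 and N4-C2 are about equally far along at the transition state of the substituted carbon at substituted nitrogen path. And by length? Within each path, N4-C6 at the transition state of the substituted carbon at terminal nitrogen path, 2.21 Å, and N5-C2, 2.18 Å, are about the same, and N4-C2 at the transition state of the substituted carbon at substituted nitrogen path, 2.20 Å, and N5-C6, 2.18 Å, are about the same.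

Now the two products. For these ring patterns, the reaction energy in electronic energy between the separate, relaxed molecules of the two sides at ωB97M-V/def2-TZVP//B3LYP-D3(BJ)/def2-SVP in the gas phase on the substituted carbon at substituted nitrogen path, -77.6 kcal/mol, is lower than that on the substituted carbon at terminal nitrogen path, -74.9 kcal/mol. The method behind the geometries gives its own pair of barriers: the barrier in electronic energy above the separated molecules at B3LYP-D3(BJ)/def2-SVP in the gas phase on the substituted carbon at terminal nitrogen path, 12.0 kcal/mol, is higher than that on the substituted carbon at substituted nitrogen path, 8.4 kcal/mol.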